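The step as drawn is `Cl[C:10]([CH:4]=[C:8]=[O:1])=[O:9].C[Si](C)(C)[C:2]#[CH:3]>>C[Si](C)(C)[c:2]1[c:8](=[O:1])[cH:4][c:10](Cl)[o:9][cH:3]1`. Chlorine sits on C10, the acid chloride carbon, next to the carbonyl oxygen O9; C10 is bonded to C4, which carries one hydrogen and is doubly bonded to the ketene carbon C8, and C8 is doubly bonded to O1. In the second reactant, the trimethylsilyl group sits on the alkyne carbon C2, and the other alkyne carbon, C3, carries one hydrogen. The step drawn here, read from left to right, is a [4+2] cycloaddition of an alpha-oxoketene with an alkyne to a 4H-pyran-4-one. The product is one molecule with a six-membered ring of five carbons and one oxygen. Two bonds are new on the product side: O9-C3 and C8-C2. No bond is gone outright; the remaining changes are in the drawn bond multiplicity. O9-C10 drops to a single bond, C10-C4 rises to a double bond, C4-C8 drops to a single bond, and C3-C2, a triple bond in the alkyne, is a double bond in the ring. In the product, C2 with its trimethylsilyl group stands beside the carbonyl carbon C8, and C3 with its hydrogen stands beside the ring oxygen O9, whose other neighbour is C10 with the chlorine. Reaction energies are differences between the separate, relaxed molecules of the two sides; one set of geometries, optimised at B3LYP-D3(BJ)/def2-SVP, serves both levels; the comparison is of electronic energies in the gas phase. This step's reaction energy is -48.2 kcal/mol at B3LYP-D3(BJ)/def2-SVP and -39.7 kcal/mol at B3LYP-D3(BJ)/def2-TZVP: the reaction energy shifts by +8.5 kcal/mol. Over 277 counted steps of this class, the median shift is +7.7 kcal/mol and eight of ten fall between +7.0 kcal/mol and +8.8 kcal/mol; among those counted, this step lies inside that span. With a further step of this class in hand, the estimate of the reaction energy at B3LYP-D3(BJ)/def2-TZVP is the value at B3LYP-D3(BJ)/def2-SVP plus 7.7 kcal/mol, allowing 1.1 kcal/mol, that span's farthest reach from its median; it is the shift's spread that the margin measures: how near either level comes to the true value is another matter. Worked on this step, -48.2 kcal/mol plus 7.7 kcal/mol makes -40.5 kcal/mol, where B3LYP-D3(BJ)/def2-TZVP gives -39.7 kcal/mol; the difference, 0.8 kcal/mol, is inside the margin.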